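The groups at the reacting atoms can be read from the drawing of the step, `COc1cn(C)[c:2]([N:1]=[N+:6]=[N-:3])[n:8]1>>COc1cn(C)[c:2]2[n:1][n:6][n:3][n:8]12`. As drawn, from left to right, this step is an azide-tetrazole ring closure. On the left stands `COc1cn(C)[c:2]([N:1]=[N+:6]=[N-:3])[n:8]1`, a five-membered ring with two ring nitrogens. The azide group stands on C2, and the ring nitrogen next to C2 bears a methyl group. N8, the other ring nitrogen next to C2, bears no group of its own, and the ring carbon next to N8 bears a methoxy group. The azide group runs from N1 through N6 to N3, its terminal atom. The drawing gives N6 a positive and N3 a negative formal charge. On the right stands `COc1cn(C)[c:2]2[n:1][n:6][n:3][n:8]12`, one molecule again, with the same atoms and no formal charges. It has two five-membered rings, which share C2 and N8. The new ring consists of C2, N1, N6, N3 and N8. One new bond forms, N8-N3, and it joins the terminal atom of the azide group to the ring nitrogen. No bond is drawn as breaking. C2-N1, a single bond on the left, gains double-bond character in the new ring. Energies, geometries and harmonic frequencies alike come from B3LYP-D3(BJ)/def2-SVP, gas phase; both reaction energies are differences between the reactant and the product, each at its lowest located minimum, product side less reactant side; throughout this class one molecule becomes another; each species counts as an ideal gas at 1 atm, 298.15 K. In electronic energy the reaction energy is 15.4 kcal/mol, in free energy 17.2 kcal/mol: this step's correction comes to +1.8 kcal/mol. By itself the entropy term is +1.6 kcal/mol: no molecule is gained or lost, so little free motion is traded for vibration or back; beside the entropy term stands +0.2 kcal/mol of zero-point energy and thermal enthalpy. Leaving the class aside and counting all 14,077 computed steps in which one molecule becomes another, none larger than 26 non-hydrogen atoms, the middle one of the corrections is 0.0 kcal/mol; four in five stay between -1.7 kcal/mol and +2.8 kcal/mol; a step of an unknown class can go by its electronic reaction energy alone, give or take 2.8 kcal/mol. For the 401 steps counted in this class alone the correction has a median of +2.2 kcal/mol and spans +1.9 kcal/mol to +2.7 kcal/mol in four cases of five; this step's own correction lies under that range. To estimate the reaction energy in free energy of a further step of this class, add 2.2 kcal/mol to its electronic reaction energy and allow 0.5 kcal/mol (how far that range reaches from its median); a margin here is on the correction alone, not on the reaction energy's own accuracy. Here the rule by the count of molecules leaves 15.4 kcal/mol as it stands, and the calculation gives 17.2 kcal/mol: a gap of 1.8 kcal/mol, inside that rule's margin of 2.8 kcal/mol. With the class known, 15.4 kcal/mol plus 2.2 kcal/mol comes to 17.6 kcal/mol, which leaves 0.4 kcal/mol to the computed 17.2 kcal/mol, inside the class's margin of 0.5 kcal/mol; here the class's rule comes nearer; since the class's margin is the longer side of the class's range, a step beyond the end nearer the median can still lie inside that margin.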